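`[CH3:1][OH:6].CCC[CH:9]=[O:5]>>[CH2:1]=[O:6].CCC[CH2:9][OH:5]`

`[CH3:1][OH:6].C1COC([CH:9]=[O:5])O1>>[CH2:1]=[O:6].C1COC([CH2:9][OH:5])O1`

The two reactions shown share their class: either one, taken from left to right as drawn, is an uncatalysed transfer of two hydrogens from an alcohol to a carbonyl group.

Both the propyl member and the 1,3-dioxolan-2-yl member have methanol on the left-hand side and formaldehyde on the right-hand side. Beside methanol, each left-hand side holds an aldehyde; beside formaldehyde, each right-hand side holds the corresponding primary alcohol. The right-hand side has two bonds that the left-hand side lacks, H1-C9 and H6-O5, and two bonds of the left-hand side are gone, H1-C1 and O6-H6. C1-O6 rises to a double bond, and C9-O5 drops to a single bond. The one group that is changed is the substituent on C9: a propyl group in the propyl member, and in the 1,3-dioxolan-2-yl member a five-membered ring with two oxygens, bonded through the carbon between them. On both sides this group sits on C9, an atom whose bonds change. C9 is the aldehyde carbon on the left-hand side and the carbon bearing the hydroxyl group on the right-hand side.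

Only the level changes; the reaction energies stay electronic and in the gas phase; one definition serves both members: right-hand side less left-hand side, taken between the separate, relaxed molecules of the two sides; reaction energies are ranked with their signs, the more negative being the lower, and not ranked at 1.0 kcal/mol or less apart; reactants and products keep the structures optimised at B3LYP-D3(BJ)/def2-SVP, at whichever level their energy is computed. The propyl member's reaction energy at B3LYP-D3(BJ)/def2-SVP amounts to 5.9 kcal/mol, the 1,3-dioxolan-2-yl member's to -1.7 kcal/mol; the two differ by 7.6 kcal/mol, with the 1,3-dioxolan-2-yl member the lower. The reaction energies at B3LYP-D3(BJ)/def2-TZVP are 6.6 kcal/mol (the propyl member) and 0.1 kcal/mol (the 1,3-dioxolan-2-yl member); the difference comes to 6.5 kcal/mol, and the lower value belongs to the 1,3-dioxolan-2-yl member. On paper, the 1,3-dioxolan-2-yl member's reaction forwards and the propyl member's backwards add up to an exchange, whose energy is the 1,3-dioxolan-2-yl member's reaction energy less the propyl member's. The step from B3LYP-D3(BJ)/def2-SVP to B3LYP-D3(BJ)/def2-TZVP changes the reaction energy of the propyl member by +0.7 kcal/mol and that of the 1,3-dioxolan-2-yl member by +1.8 kcal/mol; with its sign, the difference is -7.6 kcal/mol before and -6.5 kcal/mol after the change, 1.1 kcal/mol apart. The count for this class covers 249 pairs built from 225 reactions: a reaction energy shifts by 1.0 kcal/mol in the median, a difference by 0.4 kcal/mol (sizes only); eight in ten differences change by 0.8 kcal/mol at most; a lower member can be named at B3LYP-D3(BJ)/def2-SVP in 157 pairs: at B3LYP-D3(BJ)/def2-TZVP the same member is lower in 146, the other in none, and the call is too close in 11; this pair is part of that count. If a further pair from the class is to be judged, take the difference at B3LYP-D3(BJ)/def2-TZVP to be its value at B3LYP-D3(BJ)/def2-SVP: within 0.8 kcal/mol of that value eight times out of ten; the lower member stays the lower in 146 of 157 pairs that can be ranked; for a single reaction energy the median shift is 1.0 kcal/mol, two times the difference's 0.4 kcal/mol or more; what is measured is the change of level, not the error of either level. The rule, applied to this pair, misses by 1.1 kcal/mol, outside the 0.8 kcal/mol allowed; at B3LYP-D3(BJ)/def2-SVP as at B3LYP-D3(BJ)/def2-TZVP, the lower reaction energy belongs to the 1,3-dioxolan-2-yl member.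

How often such an estimate holds was counted on some computed cases of the class; for further cases it may hold less often.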